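A: How high is the barrier of this step, and how much does the number depend on the level of theory?

B: Begin with the ring at the saddle point of `CO[c:7]1[cH:8][cH:2]o[cH:9]1.COC(=O)C[CH:6]=[O:1]>>COC(=O)C[C@H:6]1[C@@H:9]2O[C@@H:2]([CH:8]=[C:7]2OC)[O:1]1`: six reacting atoms, C9, C6, O1, C2, C8 and C7, in an endo transition state. Now read the two sides. The five-membered ring of `CO[c:7]1[cH:8][cH:2]o[cH:9]1` carries the methoxy group on C7, and C9 and C2 are the two carbons bonded to the ring oxygen. In `COC(=O)C[CH:6]=[O:1]`, the aldehyde carbon C6 is double-bonded to O1 and joined to the ester group through a methylene group. The step drawn here, read from left to right, is a hetero-Diels-Alder reaction of a diene with a heterodienophile. Two bonds form, C9-C6 and C2-O1. C7-C8 rises to a double bond. C9-C7 drops to a single bond, C8-C2 drops to a single bond, and C6-O1 drops to a single bond.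

How high does the saddle point stand, then, and what separates the two sides in energy? The saddle point and the minima on both sides were optimised at B3LYP-D3(BJ)/def2-SVP, and each other level here is a single point on those geometries. What follows is electronic energy at B3LYP-D3(BJ)/def2-SVP in the gas phase, with each barrier counted from the separated molecules, wherever nothing else is named. The climb to the saddle point comes out as a barrier of 13.6 kcal/mol at B3LYP-D3(BJ)/def2-SVP in the gas phase, in electronic energy, above the separated molecules. For the whole step, the calculation finds a reaction energy of -3.0 kcal/mol at B3LYP-D3(BJ)/def2-SVP in the gas phase, in electronic energy, between the separate, relaxed molecules of the two sides.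

Next comes the level that changes the basis set alone: what does it give? On those geometries, the climb comes out as a barrier of 12.5 kcal/mol at B3LYP-D3(BJ)/6-31G(d)//B3LYP-D3(BJ)/def2-SVP in the gas phase, in electronic energy, above the separated molecules. The whole step comes to a reaction energy of -5.2 kcal/mol at B3LYP-D3(BJ)/6-31G(d)//B3LYP-D3(BJ)/def2-SVP in the gas phase, in electronic energy, between the separate, relaxed molecules of the two sides. In electronic energy in the gas phase, the change from B3LYP-D3(BJ)/def2-SVP to B3LYP-D3(BJ)/6-31G(d)//B3LYP-D3(BJ)/def2-SVP lowers the barrier, counted from the separated molecules, by 1.1 kcal/mol.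

And the level that changes both functional and basis set? On the same geometries, the climb stands at a barrier of 13.4 kcal/mol at PBE0-D3(BJ)/def2-TZVP//B3LYP-D3(BJ)/def2-SVP in the gas phase, in electronic energy, above the separated molecules. The whole step stands at a reaction energy of -7.8 kcal/mol at PBE0-D3(BJ)/def2-TZVP//B3LYP-D3(BJ)/def2-SVP in the gas phase, in electronic energy, between the separate, relaxed molecules of the two sides. In electronic energy in the gas phase, the change from B3LYP-D3(BJ)/def2-SVP to PBE0-D3(BJ)/def2-TZVP//B3LYP-D3(BJ)/def2-SVP moves the barrier, counted from the separated molecules, by 0.2 kcal/mol: the two values count as about the same.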